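When I read a step like this, I start with what sits on the reacting atoms. In `C[CH-:6]/[NH+:8]=[N:2]/O` the negatively charged carbon C6 carries a methyl group and one hydrogen, and it is bonded to N8, the positively charged nitrogen. N8 is double-bonded to N2, and N2 carries a hydroxyl group. In the formamide `N[CH:3]=O`, C3 carries an amino group, a carbonyl oxygen and the hydrogen H3. The product `C[CH2:6][NH:8][N:2](O)[C:3](N)=O` has the former H3 on C6 and the carbonyl carbon C3 on N2, next to the hydroxyl group. Two bonds form in this step, C6-H3 and N2-C3, and one breaks, C3-H3.

The saddle point of this step and the minima on both sides were optimised at B3LYP-D3(BJ)/def2-SVP. Every other level used here is a single point on those same structures. That leaves plain questions for anyone who takes a barrier from a paper. How high is this barrier at the level of the geometry? What does each of the other levels give for the same saddle point? How far does each of them stand from the geometry's own level?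

For the energies, what follows is electronic energy at B3LYP-D3(BJ)/def2-SVP in the gas phase wherever nothing else is named, with each barrier counted from the separated molecules. The saddle point carries an 18.1 kcal/mol barrier in electronic energy above the separated molecules at B3LYP-D3(BJ)/def2-SVP in the gas phase.

The first single point leaves out the dispersion term and keeps the basis set. That calculation yields a 23.3 kcal/mol barrier in electronic energy above the separated molecules at B3LYP/def2-SVP//B3LYP-D3(BJ)/def2-SVP in the gas phase. Next come two levels that each use a different functional, and these two share a different basis set. The first of them returns a 22.4 kcal/mol barrier in electronic energy above the separated molecules at M06-2X/def2-TZVP//B3LYP-D3(BJ)/def2-SVP in the gas phase. The second returns a 21.2 kcal/mol barrier in electronic energy above the separated molecules at ωB97M-V/def2-TZVP//B3LYP-D3(BJ)/def2-SVP in the gas phase.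

Now for the shifts against the geometry's own level, taken in the same order. What does the dispersion term do at this saddle point? At B3LYP-D3(BJ)/def2-SVP, in electronic energy, the D3(BJ) dispersion term lowers the barrier, counted from the separated molecules, by 5.2 kcal/mol. Then comes the first of the two other functionals: going from B3LYP-D3(BJ)/def2-SVP to M06-2X/def2-TZVP//B3LYP-D3(BJ)/def2-SVP, in electronic energy in the gas phase, raises the barrier, counted from the separated molecules, by 4.2 kcal/mol. The second remains: going from B3LYP-D3(BJ)/def2-SVP to ωB97M-V/def2-TZVP//B3LYP-D3(BJ)/def2-SVP, in electronic energy in the gas phase, raises the barrier, counted from the separated molecules, by 3.0 kcal/mol.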